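What is the barrier of the step `C[C:9](=[CH2:2])[C:4](F)=[CH2:1].CC(C)OC[CH:8]=[O:5]>>CC(C)OC[C@@H:8]1[CH2:1][C:4](F)=[C:9](C)[CH2:2][O:5]1`, and what does its transition state look like?

Seeing the two structures, the forecaster reasoned that the carbonyl carbon C8 would be the electrophilic end of the aldehyde and would seek out a terminus of the diene. The step drawn here, read from left to right, is a hetero-Diels-Alder reaction of a diene with a heterodienophile. Partner A is `[CH2:2]=[C:9](C)[C:4](=[CH2:1])F`, which bears C1, C2, C4 and C9, and partner B is `CC(C)OC[CH:8]=[O:5]`, which bears O5 and C8.

In partner A the carbon chain runs C1, C4, C9, C2. C4 bears the fluorine, C9 bears the methyl group, and C1 and C2 are the two methylene ends. In partner B, C8 carries the isopropoxymethyl side chain and is double-bonded to O5. Two bonds form, C1-C8 and C2-O5, and they close a ring of six atoms: O5, C8, C1, C4, C9 and C2. In the drawn product C4-C9 rises to a double bond, while C1-C4, C9-C2 and C8-O5 each drop to a single bond.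

The forecaster expected the oxygen to be the nucleophilic end and to close the ring later. The forecaster thought that the fluorine on C4 would feed electron density into C1 and help the new bond to C8. The forecaster pictured a transition state in which the carbon-carbon bond would be advanced and the carbon-oxygen bond would still be long. The forecaster guessed a longer distance for the carbon-oxygen bond than for the carbon-carbon bond. The forecaster judged that the one bond would balance the other and that the transition state would be central overall.

The height of the barrier was a separate question. The forecaster argued that the methyl on C9 would push electron density toward C2 and raise the occupied orbital of the diene. The forecaster reasoned that the side chain of the aldehyde would do little to activate the carbonyl. The forecaster assumed that bringing two molecules into one ordered ring would put an entropic cost on top of the electronic barrier. The forecaster concluded that these two terms together would fix the free-energy barrier.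

The geometry comes from the calculation. The optimised transition state has C1-C8 at 2.00 Å at the transition state. The forecast of 2.10 Å for C1-C8 was 0.10 Å too long, which counts as a hit. On the oxygen side the same structure has C2-O5 at 2.08 Å. The forecast of 2.40 Å for C2-O5 was 0.32 Å too long. For comparison, the finished ring has C1-C8 at 1.53 Å at the product end of the path and C2-O5 at 1.41 Å.

Distances alone give no direct measure of progress, and bond orders are the tool for that. The charges are IAO charges and the bond orders are of Wiberg's kind, in the IAO basis, at B3LYP-D3(BJ)/def2-SVP. In these terms the transition state has a bond order of 0.49 for C1-C8 at the transition state and a bond order of 0.33 for C2-O5. C1-C8 stands at 49% of its change in bond order, and C2-O5 stands at 33% of its change in bond order. C1-C8 is further along than C2-O5 at the transition state. The two forming bonds have made 41% of their change in bond order on average at the transition state. The calculation assigns the step a synchronicity of 0.81 at the transition state. The blind forecast that the transition state would be central holds: the transition state is central. Along the path the bonds change in one stage.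

The bonds of the old framework belong to the same picture. The carbon skeleton of partner A carries a bond order of 1.33 for C4-C9 at the transition state, a bond order of 1.36 for C1-C4 and a bond order of 1.49 for C9-C2. The carbonyl of partner B has a bond order of 1.43 for C8-O5.

How much charge passes between the two molecules? Partner A has given up 0.21 e of charge at the transition state, and partner B has taken up 0.21 e of charge at the transition state.

Which pair of frontier orbitals lies closer? The calculation places the HOMO of partner A at -6.6 eV at B3LYP-D3(BJ)/def2-SVP and the LUMO of partner A at -0.9 eV at B3LYP-D3(BJ)/def2-SVP. For the other molecule it places the HOMO of partner B at -7.1 eV at B3LYP-D3(BJ)/def2-SVP and the LUMO of partner B at -0.8 eV at B3LYP-D3(BJ)/def2-SVP. The gap from the HOMO of partner B to the LUMO of partner A at B3LYP-D3(BJ)/def2-SVP, 6.1 eV, is larger than the gap from the HOMO of partner A to the LUMO of partner B at B3LYP-D3(BJ)/def2-SVP, 5.7 eV.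

That leaves the energies. Energies are given in free energy (low modes after Grimme, 1 atm) at ωB97X-D/def2-SVP//B3LYP-D3(BJ)/def2-SVP in the gas phase and a barrier is counted from the separated molecules, unless something else is named. The step as a whole comes with a -16.5 kcal/mol reaction energy between the separate, relaxed molecules of the two sides, in free energy (low modes after Grimme, 1 atm) at ωB97X-D/def2-SVP//B3LYP-D3(BJ)/def2-SVP in the gas phase. The climb to the transition state comes out as a barrier of 35.7 kcal/mol above the separated molecules, in free energy (low modes after Grimme, 1 atm) at ωB97X-D/def2-SVP//B3LYP-D3(BJ)/def2-SVP in the gas phase. The blind forecast of 32.0 kcal/mol for the barrier in free energy (low modes after Grimme, 1 atm) above the separated molecules at ωB97X-D/def2-SVP//B3LYP-D3(BJ)/def2-SVP in the gas phase was 3.7 kcal/mol too low.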